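Here is today's step, as drawn: `CCC(=O)[C:1]1=[C:5](C)[CH2:6][O:9][C:3](=O)[CH2:8]1>>CCC(=O)[C:1]([C:5](C)=[CH2:6])=[CH2:8].O=[C:3]=[O:9]`.

Which bonds have to be broken? Two of them: C8-C3 and C6-O9 break. And which have to be made? You will find no new bond between atoms that were unbonded in the reactant; what is made here is made along bonds already in place. C8-C1 rises to a double bond. C5-C6 rises to a double bond. O9-C3 rises to a double bond. C1-C5 drops to a single bond.

The reactant is `CCC(=O)[C:1]1=[C:5](C)[CH2:6][O:9][C:3](=O)[CH2:8]1`. Read it round the ring: C1, C5, C6, O9, C3, C8, and back to C1. That is a six-membered ring, with a carbon-carbon double bond at C1-C5 and a ring oxygen at O9. The products are the diene `C=C(C)C(=C)C(=O)CC` and carbon dioxide `O=C=O`.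

As drawn, from left to right, this step is a retro-hetero-Diels-Alder loss of carbon dioxide from a 3,6-dihydro-2-pyranone to a diene.

Now, what does each of these atoms carry? Start at C1. It is a ring carbon of the double bond, and it bears the ketone group: the carbonyl carbon is attached directly to C1, with an ethyl group on its far side. C5, the other carbon of that double bond, bears a methyl group. C6 is a methylene carbon, joined to C5 and to O9. C8 is a methylene carbon as well, joined to C1 and to C3. And C3? It is the carbonyl carbon of the ring ester, with its own carbonyl oxygen, and it is joined to O9 and to C8.

So what stands next to the two breaking bonds? On the C8 side you have C1 with its ketone group, and on the C6 side you have C5 with its methyl group. Neither C8 nor C6 carries any group of its own: each has two hydrogens.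

Where does each atom end up? C8 and C6 become the two methylene ends of the diene. C1 and C5 are its two inner carbons, and they still hold the ketone group and the methyl group. C3 becomes the carbon of carbon dioxide, and O9 and the carbonyl oxygen on C3 are its two oxygens. Of the six ring atoms, four stay in the diene and two go into carbon dioxide.

A bond's progress is the share made of its change in Wiberg bond order from end to end of the path; the energies, electronic, in the gas phase, at B3LYP-D3(BJ)/def2-SVP, count from the minimum at the reactant end of the path. This step's barrier is 42.6 kcal/mol and its reaction energy +1.1 kcal/mol. At the saddle point C8-C3 measures 1.74 Å (bond order 0.64) and C6-O9 measures 2.20 Å (bond order 0.28). 52%: so far, on the mean, the two breaking bonds have come at the saddle point; over 409 steps of the class, computed alike, the median is 53%, and the middle eight tenths run from 50% to 56%: this step lies inside that span. Halved at the median of their reaction energies, -0.4 kcal/mol, these steps show a median of 53% at the saddle points of the half with the lower reaction energies and of 54% in the other half: within a point of each other: in this class the two halves do not part; this step is of the half with the higher reaction energies. Its class beside two others computed alike, in the order of their median reaction energies; each gives that median and the median of how far the bonds have come at the saddle points: 273 steps of the kind a 1,3-dipolar cycloaddition of a nitrile imine to an alkene: -56.0 kcal/mol, 23%; 37 steps of the kind a transfer of two hydrogens from formic acid to an imine, drawn as one step: -17.3 kcal/mol, 50%; this step's own class, 409 steps: -0.4 kcal/mol, 53%. Over the steps of this step's class the bond in C8-C3's place is the further along at the saddle point in 0 of every 100, the one in C6-O9's place in 100; in 0 the two are level or no call can be made; in this step C6-O9 is the further along. Within 3 points of the median of this step's class: there lie eight of ten or more of its steps, and so much a next step of the class has to allow for.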